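Let us begin with what the forecaster could see and what it could not. It had the structures, the bonds that change, the level and the medium, and it had no number from the calculation. We put the same drawing on the board: `C1CO[B:3]([CH:2]2CC2)O1.C[C:9](=[O:1])[OH:6]>>C[C:9]([O:1][B:3]1OCCO1)=[O:6].C1C[CH2:2]1`.

The step drawn here, read from left to right, is a protonolysis of a carbon-boron bond by a carboxylic acid through a six-membered ring.

Partner A is `C1CO[B:3]([CH:2]2CC2)O1`, which bears C2 and B3, and partner B is `C[C:9](=[O:1])[OH:6]`, which bears O1, H6, O6 and C9.

Let us read the drawing slowly. B3 belongs to a five-membered ring with two oxygen atoms, and it carries C2, a member of a three-membered ring. C9 bears a methyl group and the two oxygens O1 and O6, and H6 stands on O6. B3-O1 and C2-H6 form, while B3-C2 and H6-O6 break. The reacting atoms make a ring of six at the transition state, running from O1 to B3, on to C2, H6 and O6, then through C9 and back to O1.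

Now we follow the forecaster's thinking. The forecaster argued that a neutral step with no outside Lewis base would pay heavily for breaking a boron-carbon bond and for moving a proton onto carbon. It expected that climb to be heavy yet accessible. The forecaster reasoned that O1 must bind B3 before B3-C2 gives way, so B3-C2 should be stretched but still unbroken at the transition state. The forecaster pictured H6 roughly midway between O6 and C2. The forecaster concluded that the balance of partly formed and partly broken bonds would place the transition state centrally along the path.

Now we turn to the optimised structure. The saddle point carries a single imaginary frequency of 428i cm-1. Of the stretching of the four forming and breaking bonds in the imaginary mode, H6-O6 makes up 59%, and of the stretching of the four forming and breaking bonds in the imaginary mode, C2-H6 makes up 32%.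

Take the bond from boron to carbon. The calculation has a B3-C2 distance of 1.55 Å at the reactant end of the path and then a B3-C2 distance of 1.75 Å at the transition state. The forecast of 2.05 Å for B3-C2 came out 0.30 Å too long.

Now the old bond to the proton. Here the path gives an H6-O6 distance of 0.98 Å at the reactant end of the path and then an H6-O6 distance of 1.41 Å at the transition state. The forecast of 1.25 Å for H6-O6 came out 0.16 Å too short.

On the receiving side, the saddle point has a B3-O1 distance of 1.54 Å and then a B3-O1 distance of 1.39 Å at the product end of the path. At the carbon we write down a C2-H6 distance of 1.24 Å at the transition state and then a C2-H6 distance of 1.09 Å at the product end of the path.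

Distances alone leave us wanting a second measure. For that, bond orders are Wiberg bond orders in the IAO basis, at B3LYP-D3(BJ)/def2-SVP. The two bonds at boron stand with B3-O1 with a bond order of 0.71 at the transition state and B3-C2 with a bond order of 0.63. Of this pair, B3-O1 has covered 74% of the way to its product bond order, and B3-C2 has covered 36% of the way to its product bond order. Around the proton, C2-H6 has covered 50% of the way to its product bond order, and H6-O6 has covered 67% of the way to its product bond order. On average the four forming and breaking bonds stand at 56% of their change in bond order, and the calculation puts beside it a synchronicity of 0.84 at the transition state. On the position of the saddle point, the blind forecast that the transition state would be central holds: the saddle point is central. Along the path the bonds change in one stage. Along the path B3-O1 changes before B3-C2, and along the path H6-O6 and C2-H6 change together.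

Now the energies. The level is ωB97M-V/def2-TZVP//B3LYP-D3(BJ)/def2-SVP in the gas phase and the energies are given in free energy (low modes after Grimme, 1 atm), unless something else is named; a barrier is counted from the complex of the two partners. For the price of reshaping the partners, the electronic distortion energy of partner B at B3LYP-D3(BJ)/def2-SVP in the gas phase, 54.4 kcal/mol, is larger than that of partner A, 44.8 kcal/mol. The two reshaped partners then meet with an electronic interaction energy of -84.8 kcal/mol between the two distorted partners at the transition state at B3LYP-D3(BJ)/def2-SVP in the gas phase. The step as a whole comes with a reaction energy of -12.9 kcal/mol in free energy (low modes after Grimme, 1 atm) between the minima at the two ends of the path at ωB97M-V/def2-TZVP//B3LYP-D3(BJ)/def2-SVP in the gas phase.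

That leaves the climb itself, which we write across the board one method at a time. With the saddle point and the minima on both sides kept as optimised at B3LYP-D3(BJ)/def2-SVP, the barrier in free energy (low modes after Grimme, 1 atm) above the complex of the two partners in the gas phase comes to 24.2 kcal/mol at B3LYP-D3(BJ)/def2-SVP, 27.6 kcal/mol at M06-2X/6-311+G(d,p), 24.5 kcal/mol at M06-2X/6-31G(d), 29.1 kcal/mol at ωB97X-D/6-311+G(d,p) and 26.2 kcal/mol at ωB97M-V/def2-TZVP. The blind forecast of 29.0 kcal/mol for the barrier in free energy (low modes after Grimme, 1 atm) above the complex of the two partners at ωB97M-V/def2-TZVP//B3LYP-D3(BJ)/def2-SVP in the gas phase came out 2.8 kcal/mol too high.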